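`[CoH:3]<-1(<-[P:5](C)(C)c2ccccc2)(<-[CH:1](C[C@]2(C(C=C3OCOC3=C2)=O)C[C@@H](C(C)(C)O)O)=[CH2:2]1)(<-[C-]#[O+])<-[C-]#[O+]`

Begin with what stays the same on both sides of the step: a six-membered ring ketone fused to a five-membered ring with two oxygens, a diol side chain on the quaternary carbon of that ketone ring, and a methylene tying all of this to C1. Here is the step: `[CoH:3]<-1(<-[P:5](C)(C)c2ccccc2)(<-[CH:1](C[C@]2(C(C=C3OCOC3=C2)=O)C[C@@H](C(C)(C)O)O)=[CH2:2]1)(<-[C-]#[O+])<-[C-]#[O+]>>[Co:3](<-[C-]#[O+])(<-[P:5](C)(C)c1ccccc1)(<-[C-]#[O+])[C@@H:1]([CH3:2])C[C@@]1(C=C2C(=CC1=O)OCO2)C[C@H](O)C(O)(C)C`

What sits on the metal? At the start Co3 carries dimethylphenylphosphine and two carbon monoxide ligands, and H3 and the alkene C1-C2 complete its set. What happens here is a hydride shift from cobalt to the end carbon of a bound alkene. And what changes? C2-H3 forms while Co3-H3 and Co3-C2 turn into an agostic contact. It is not drawn, but at the end H3 and C2 are still held by Co3, an agostic contact. In the drawing, C1 ends on Co3 as a secondary alkyl carbon, and C2 ends as a methyl group carrying the former H3. How is the start arranged? The alkene starts lined up with the bond from Co3 to H3. On Co3, P5 starts opposite H3, and at the end it stands beside H3. The origin of the structures and energies is OrbMol v2, which is a neural network potential; OrbMol v2 approximates ωB97M-V/def2-TZVPD, and a small network trained at this level on like steps corrected both geometries and energies. All three points were calculated as singlets.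

The forecaster saw the structures, the type of step, the method and a remark on the start, but no number. The forecaster reasoned that the electron-rich metal already had its alkene set up for transfer, with only a short way for the hydrogen to travel, which pointed to a low barrier. It judged that the phosphine, a strong donor, polarised the Co3-H3 bond and made the hydrogen more hydridic. Against this, it reasoned that the metal ended on the substituted carbon, whose bulky chain crowded the phosphine and cost energy along the way. It therefore expected a modest barrier rather than almost none. The forecaster judged the step mildly downhill, reasoning that a secondary alkyl held weakly to cobalt but that the new methyl hydrogens could return an agostic contact to the open site. It concluded that such a step implied a fairly early saddle point, with the metal-hydrogen bond stretched only a little and the new bond to the hydrogen still long.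

Take the energies first. Gas-phase electronic energy is meant, counted from the starting minimum. The path passes through a saddle point 2.2 kcal/mol above the start. The barrier belongs to a single starting conformer. The forecast of 7.0 kcal/mol for the barrier was 4.8 kcal/mol too high. Where does the path end? Counted from the start, the final form is 1.5 kcal/mol lower. The guess for the end minus the start, -4.0 kcal/mol, turned out 2.5 kcal/mol too low. How much weight can these values carry? In one direction, forward or back, the barrier lies near the method's error. What is missing from them? The electronic energies contain no zero-point energy, while a hydrogen moves in this step.

What of the new partner of the hydrogen? C2-H3 is 1.61 Å in the transition state and 1.16 Å at the end. On C2-H3 in the transition structure the forecaster offered 1.68 Å, which is 0.07 Å too long. And its old partner? At the transition state Co3-H3 stands at 1.50 Å; it is 1.47 Å at the start and 1.75 Å at the end. The guess of 1.53 Å for Co3-H3 at the saddle point lay 0.03 Å too long. What does C2 do on the metal? Co3-C2 runs from 2.21 Å through 2.13 Å in the transition state to 2.20 Å. And C1? Co3-C1 passes from 2.08 Å at the saddle to 1.96 Å at the end. What happens to the alkene bond? At the saddle point C1-C2 measures 1.40 Å; it is 1.36 Å at the start and 1.50 Å at the end. How do the atoms stand around the moving hydrogen? The angle C1-Co3-H3 is 88° in the transition state, and the angle Co3-H3-C2 is 86° in the transition state. What was left aside? Forms with the ligands rearranged were not computed, and no other reactive group of the molecule was tested. The calculation did not choose which carbon ends on cobalt; the drawing set it.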